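For the step `C/[N:3]=[CH:7]/[C:8](Br)=[CH:9]\[O:1][SiH:2](C)C>>C[N:3](/[CH:7]=[C:8](/Br)[CH:9]=[O:1])[SiH:2](C)C`, which bonds change, what sits at the reacting atoms, and what do two kinds of calculation give for its barrier, also beside the other steps of its class?

N3-Si2 has to be made and O1-Si2 has to be broken. The step drawn here, read from left to right, is a 1,5-shift of a silyl group from oxygen to nitrogen. The reactant is an open chain that runs from the imine nitrogen N3 through C7 and C8 to C9 and ends at O1. N3 carries a methyl group and is doubly bonded to C7, which carries one hydrogen. C8 carries bromine and is doubly bonded to C9, which carries one hydrogen and O1. Si2 sits on O1 and carries two methyl groups and one hydrogen. Between the two drawings, N3-C7 drops to a single bond, C7-C8 rises to a double bond, C8-C9 drops to a single bond, and C9-O1 rises to a double bond. The product is an aldehyde at C9, and its nitrogen N3 now bears the silyl group on a new bond, beside the methyl group and C7.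

On geometries from B3LYP-D3(BJ)/def2-SVP throughout: electronic energies in the gas phase, with barriers from the reactant at its lowest located minimum. At B3LYP-D3(BJ)/def2-SVP this step's barrier is 4.5 kcal/mol, at ωB97M-V/def2-TZVP 5.0 kcal/mol: a move by +0.5 kcal/mol. That move has a median of +0.2 kcal/mol in its class (64 steps computed alike) and runs from -0.7 kcal/mol to +2.1 kcal/mol in eight of ten: this step lies inside that span. In the median the class hardly moves, by +0.2 kcal/mol: what matters is the allowance; for a next step computed alike expect the barrier at ωB97M-V/def2-TZVP within 1.9 kcal/mol of its barrier at B3LYP-D3(BJ)/def2-SVP plus the class's median: the sum lay that near in eight of ten or more of the steps counted. If nothing is added, this step's barrier at B3LYP-D3(BJ)/def2-SVP is 0.5 kcal/mol off the one at ωB97M-V/def2-TZVP; with the median added the sum reads 4.7 kcal/mol and misses by 0.3 kcal/mol: within the allowance. This step does not belong to the 64 steps counted.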